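`Br[c:7]1o[cH:6][cH:1][cH:2]1.C1CC1[CH:5]=[O:3]`

As drawn, bromine sits on C7 of the furan ring and hydrogen on C6, the two carbons that flank the ring oxygen, while the aldehyde carbon C5 carries hydrogen and a cyclopropyl group and is doubly bonded to O3: `Br[c:7]1o[cH:6][cH:1][cH:2]1.C1CC1[CH:5]=[O:3]>>Br[C@:7]12O[C@H:6]([CH:1]=[CH:2]1)[O:3][C@H:5]2C1CC1`. As drawn, from left to right, this step is a hetero-Diels-Alder reaction of a diene with a heterodienophile. The diene is the carbon chain C7, C2, C1, C6 of `Br[c:7]1[cH:2][cH:1][cH:6]o1`; the heterodienophile is the carbon-oxygen double bond C5-O3 of `[O:3]=[CH:5]C1CC1`. Two bonds form: C7-C5 joins the brominated furan carbon to the aldehyde carbon, and C6-O3 joins the other end of the diene to the aldehyde oxygen. C5-O3 drops to a single bond. Within the diene, C7-C2 and C1-C6 each drop to a single bond, and C2-C1 rises to a double bond. The transition state is exo, with cyclopropyl as the reference group, and at the saddle point the reacting atoms form a ring of six atoms. In the product, `Br[C@:7]12[CH:2]=[CH:1][C@H:6]([O:3][C@H:5]1C1CC1)O2`, the furan oxygen links C7 and C6: C7 now bears bromine, that oxygen, C2 and C5; C6 bears hydrogen, C1, that oxygen and O3; C5 bears hydrogen, cyclopropyl, O3 and C7. The two barriers told here count from the separated molecules; in this class two molecules meet at the saddle point; all at B3LYP-D3(BJ)/def2-SVP, geometries and harmonic frequencies too, as ideal gases at 298.15 K and 1 atm each. To reach a free energy of activation the electronic barrier is corrected for zero-point energy, for thermal enthalpy and, through minus the temperature times its change, for entropy. In free energy the barrier of this step reads 41.8 kcal/mol, in electronic energy 27.1 kcal/mol: they differ by the correction, +14.7 kcal/mol. By itself the entropy term is +14.3 kcal/mol: two molecules that moved freely are one unit at the saddle point, and that motion is now vibration. The class is counted over 630 steps: their median correction is +15.1 kcal/mol, and four in five of them fall between +14.2 kcal/mol and +15.9 kcal/mol; the step told here lies inside that range. On a further step of the class add 15.1 kcal/mol to the electronic barrier and keep a margin of 0.9 kcal/mol: that held in at least four of five counted steps. Applied here the rule yields 42.2 kcal/mol, the calculation 41.8 kcal/mol; that leaves 0.4 kcal/mol, which is inside the margin.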